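`[NH:6]([C:7](=[O:4])[CH:5]([CH3:1])C)[c:3]1c(C(=O)OCC)c2CCN(C)Cc2s1`

Put your eye on C7-N6, the bond between the carbonyl carbon and the amide nitrogen, for that is the part that moves. `[NH:6]([C:7](=[O:4])[CH:5]([CH3:1])C)[c:3]1c(C(=O)OCC)c2CCN(C)Cc2s1` You see a thiophene ring fused to a saturated ring whose nitrogen bears a methyl group. An ethyl ester sits on the thiophene beside C3, and N6 hangs from C3, carrying H6 and the acyl group. In that acyl group C7 holds O4 and an isopropyl group, with C5 as its central carbon and C1 as one of its methyl carbons. No bond forms or breaks: this is a turn around the bond from carbon to nitrogen of an N-aryl amide. Which atoms trade places? The side of O4 is held by H6 at the start and by C3 at the end. Where do the figures come from? The neural network potential OrbMol v2 gave both geometries and energies.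

The forecaster worked from the drawing, the type of step and a note on the start, with no number in hand. The forecaster read the start as the less favoured cis form of a secondary amide, with the aryl group opposite the carbonyl oxygen and pressed against the isopropyl group, and read the end as the normal trans form. The end was judged to lie clearly lower, as the strain between ring and isopropyl group was released, O4 could settle against the ring sulfur, and the hydrogen bond from H6 to the ester carbonyl sat better in the flat end form. For the barrier, the forecaster began from an ordinary secondary amide and reasoned that the electron-poor thiophene, with its ester, drew on the nitrogen lone pair, weakened the amide resonance and reduced the cost of rotation. Leaving from the strained upper form removed the gap between the forms and cut the climb further. At the saddle point, the forecaster reasoned, the lone pair stopped feeding the carbonyl, the nitrogen turned pyramidal, and C7-N6 stretched toward a single bond.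

Now set that reasoning beside the calculation. How tall is the barrier? Barriers start from the starting form, in gas-phase electronic energy. The path passes through a saddle point 10.6 kcal/mol above the start. The path was followed from one initial conformer. The guess for the barrier, 12.5 kcal/mol, lay 1.9 kcal/mol too high. Where does the step finish? The step ends 7.6 kcal/mol below its start. That leaves 18.2 kcal/mol for the reverse step. For the end minus the start the forecast stood at -5.5 kcal/mol, 2.1 kcal/mol too high.

What does the axis do? C7-N6 goes from 1.39 Å through 1.45 Å at the saddle point to 1.37 Å. The forecast of 1.43 Å for the axis at the saddle point came out 0.02 Å too short. C7-O4 is 1.21 Å at the start, 1.20 Å at the saddle point and 1.22 Å at the end. The angle sum at N6 goes from 360° at the start to about 350° in the transition structure and to 360° at the end. Only one of the two ways over the top was computed. The torsion angle O4-C7-N6-H6 moves from about 0° through 73° at the transition state to about 180°. At the saddle point the torsion O4-C7-N6-C3 comes to -69°; it is about 180° at the start and about 0° at the end. At the saddle point H6 and C3 straddle the carbonyl plane and lean toward O4. Does anything else move? The group joined through C7-C5 turns as well. At the start the dihedral angle N6-C7-C5-C1 is about 160°, at the transition state 64°, at the end about 95°. OrbMol v2 imitates ωB97M-V with def2-TZVPD.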